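`c1cc([C:4]([CH:5]=[C:2]=[O:8])=[O:1])co1.C[C:6]#[CH:10]`

Bonds to make: O1-C6 and C2-C10. Bonds to break: none, as drawn. Two new bonds, then, and both of them run between the two molecules. The step itself, labels and all: `c1cc([C:4]([CH:5]=[C:2]=[O:8])=[O:1])co1.C[C:6]#[CH:10]>>C[c:6]1[o:1][c:4](-c2ccoc2)[cH:5][c:2](=[O:8])[cH:10]1`. Reading the left side, the ketene unit is C5, C2 and O8, with C2 double-bonded to both O8 and C5. C5 carries one hydrogen and is joined to C4, the ketone carbon, which holds O1 and the furan ring. The alkyne is propyne: C6 carries the methyl group, C10 carries the hydrogen, and the two share a triple bond.

As drawn, from left to right, this step is a [4+2] cycloaddition of an alpha-oxoketene with an alkyne to a 4H-pyran-4-one.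

Tracking the changes needs a yardstick, and by bond order is meant the Wiberg bond order in the IAO basis. Across the drawing, C4-C5 rises to a double bond. O1-C4 drops to a single bond, and C5-C2 drops to a single bond as well. C6-C10 drops from a triple to a double bond and stands in the new ring on the right side, with the methyl group still on C6. The furan ring stays on C4. C5 and C10 each keep their hydrogen. The product ring is six-membered and holds one oxygen. Going round it from the oxygen: O1, C4, C5, C2, C10, C6. O8 sits on C2 on both sides of the drawing, outside the ring in the product.

Now the path itself. Energies are given in electronic energy at B3LYP-D3(BJ)/def2-SVP in the gas phase, unless something else is named, and a barrier is counted from the complex of the two partners. The path runs in one stage. The atoms to watch are O1 and C6 on one side, C2 and C10 on the other. At 24% of the stretch of the path in which the bonds change the electronic energy at B3LYP-D3(BJ)/def2-SVP in the gas phase is 17.0 kcal/mol above the complex of the two partners, with O1-C6 at 2.39 Å (bond order 0.08), C2-C10 at 2.10 Å (0.29).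

Where does the transition state lie on this path? The transition state lies at 31% of the stretch of the path in which the bonds change. The climb to that point comes out as a barrier in electronic energy above the complex of the two partners at B3LYP-D3(BJ)/def2-SVP in the gas phase that comes to 17.6 kcal/mol. Beside it stands a barrier in electronic energy above the complex of the two partners at ωB97M-V/def2-TZVP//B3LYP-D3(BJ)/def2-SVP in the gas phase that comes to 23.7 kcal/mol.

How far have the two forming bonds come there? The two forming bonds have made 24% of their change in bond order at the transition state, on average: by that measure (under 40% early, over 60% late) it is early; where it lies on the way, in per cent of the stretch, is another measure.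

Do O1-C6 and C2-C10 change in step, or one after the other? Along the path O1-C6 lags behind C2-C10. In the calculation, C2-C10 reaches half of its change at 40% of the stretch of the path in which the bonds change, and O1-C6 reaches half of its change at 63% of that stretch.

Now O1 and C6 again, with C2 and C10. At 74% of the stretch of the path in which the bonds change the electronic energy at B3LYP-D3(BJ)/def2-SVP in the gas phase is 10.3 kcal/mol below the complex of the two partners, with O1-C6 at 1.85 Å (bond order 0.68), C2-C10 at 1.55 Å (0.94). At 74% of that stretch the path is not yet at its end: the energy there lies 48.3 kcal/mol above the minimum at the product end of the path. The step has a reaction energy in electronic energy between the minima at the two ends of the path at B3LYP-D3(BJ)/def2-SVP in the gas phase that comes to -58.6 kcal/mol.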